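`o1[cH:6][cH:7][cH:3][cH:4]1.Fc1ccc([CH:1]=[O:9])cc1`

Two new bonds have to be made: C6-C1 forms between a ring carbon of `[cH:3]1[cH:7][cH:6]o[cH:4]1` and the aldehyde carbon of `[O:9]=[CH:1]c1ccc(F)cc1`, and C4-O9 forms between the ring carbon on the other side of the ring oxygen and the aldehyde oxygen. The drawn structures show what goes with this. C6-C7 drops to a single bond, C3-C4 drops to a single bond, and C7-C3 rises to a double bond. C1-O9 drops to a single bond. No bond of either molecule is broken outright. C6 and C4 both carry the ring oxygen of the five-membered heterocycle, so that oxygen becomes a bridge in the bicyclic product `Fc1ccc([C@H:1]2[O:9][C@@H:4]3[CH:3]=[CH:7][C@H:6]2O3)cc1`, where C1 still carries the fluorophenyl group. At the saddle point the reacting atoms C1, C6, C7, C3, C4 and O9 form a ring of six atoms, and the located approach is the exo one.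

The step is thereby fixed as far as the drawing goes, and two things remain open. How high is the barrier, and on which side of the starting molecules does the product lie? For what comes next, energies are given in electronic energy at B3LYP-D3(BJ)/def2-SVP in the gas phase, unless something else is named, and a barrier is counted from the separated molecules. The saddle point and the minima on both sides were optimised with that method, and every other method named below is evaluated by single points on those geometries. For the geometry's own method the calculation finds a barrier in electronic energy above the separated molecules at B3LYP-D3(BJ)/def2-SVP in the gas phase that comes to 26.5 kcal/mol. The product is reached with a reaction energy in electronic energy between the separate, relaxed molecules of the two sides at B3LYP-D3(BJ)/def2-SVP in the gas phase that comes to 11.0 kcal/mol.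

How far does each number depend on the method chosen? The basis set is changed before anything else. On those geometries the outcome is a barrier in electronic energy above the separated molecules at B3LYP-D3(BJ)/def2-TZVP//B3LYP-D3(BJ)/def2-SVP in the gas phase that comes to 29.6 kcal/mol. As for the shift, set against B3LYP-D3(BJ)/def2-SVP, B3LYP-D3(BJ)/def2-TZVP//B3LYP-D3(BJ)/def2-SVP raises the barrier, counted from the separated molecules, by 3.1 kcal/mol, both in electronic energy in the gas phase. The product side comes out with a reaction energy in electronic energy between the separate, relaxed molecules of the two sides at B3LYP-D3(BJ)/def2-TZVP//B3LYP-D3(BJ)/def2-SVP in the gas phase that comes to 14.8 kcal/mol.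

Next comes a different method on the same geometries, with a barrier in electronic energy above the separated molecules at M06-2X/6-31G(d)//B3LYP-D3(BJ)/def2-SVP in the gas phase that comes to 24.2 kcal/mol. Here, set against B3LYP-D3(BJ)/def2-SVP, M06-2X/6-31G(d)//B3LYP-D3(BJ)/def2-SVP lowers the barrier, counted from the separated molecules, by 2.3 kcal/mol, both in electronic energy in the gas phase. For the product it returns a reaction energy in electronic energy between the separate, relaxed molecules of the two sides at M06-2X/6-31G(d)//B3LYP-D3(BJ)/def2-SVP in the gas phase that comes to 2.7 kcal/mol.

The remaining method, again on the same geometries, has a barrier in electronic energy above the separated molecules at ωB97X-D/def2-SVP//B3LYP-D3(BJ)/def2-SVP in the gas phase that comes to 27.1 kcal/mol. Its product lies at a reaction energy in electronic energy between the separate, relaxed molecules of the two sides at ωB97X-D/def2-SVP//B3LYP-D3(BJ)/def2-SVP in the gas phase that comes to 6.4 kcal/mol. For the barrier, set against B3LYP-D3(BJ)/def2-SVP, ωB97X-D/def2-SVP//B3LYP-D3(BJ)/def2-SVP moves the barrier, counted from the separated molecules, by 0.5 kcal/mol, which counts as about the same, both in electronic energy in the gas phase. Outside that comparison, ωB97M-V/def2-TZVP, which benchmarks usually find more accurate, gives this step a reaction energy of +5.5 kcal/mol on the same geometries.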